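`CO[C:2]([CH:1]=[CH2:7])=[CH2:6].O=C[C:9](Br)=[CH2:4]`

Two carbons in this pair carry groups, and those are the ones to look at: C2 has a methoxy group, and C9 has both a bromine and an aldehyde group. C2 belongs to the diene `CO[C:2]([CH:1]=[CH2:7])=[CH2:6]`, an open chain of four carbons that runs C6, C2, C1, C7, with double bonds between C2 and C6 and between C1 and C7. The methoxy group stands on an inner carbon of that chain. Next to it, C1 holds a single hydrogen, and the two ends, C6 and C7, are plain methylene carbons. C9 belongs to the alkene `O=C[C:9](Br)=[CH2:4]`, a three-carbon aldehyde with its double bond between C9 and C4. C4 is a plain methylene end. C9 is the inner alkene carbon, holds no hydrogen, and is joined directly to the aldehyde carbon.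

The two molecules join end to end. C7-C4 forms and C6-C9 forms, in the same step. C1-C2 rises to a double bond. C7-C1 drops to a single bond, C2-C6 drops to a single bond, and C4-C9 drops to a single bond. At the transition state the reacting atoms form a ring of six atoms; the arrangement is endo, and the diene is s-cis.

The product is `CO[C:2]1=[CH:1][CH2:7][CH2:4][C@@:9](Br)(C=O)[CH2:6]1`, a six-membered ring of carbons that runs C2, C1, C7, C4, C9, C6. The methoxy group stays on C2, which now shares the ring's one double bond with C1. C7 and C4 are neighbouring methylene carbons of the ring. C9 keeps the bromine and the aldehyde group, and it is drawn as a stereocentre with one configuration. C6 is the methylene carbon that links C9 to C2, so the carbon with the methoxy group and the carbon with the bromine stand one ring carbon apart.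

For this reaction's class there is a card, counted over 43 reactions that we computed ourselves; as drawn, each is a Diels-Alder reaction, and each has a path that joins its two ends; all of them are computed here along the path that puts the dienophile's carbonyl, cyano or nitro group endo (under the diene, towards its two inner carbons) and places the carbon that bears it 1,3 to the diene's substituted carbon on the new ring, and pair a 2-substituted open-chain diene with a 1,1-disubstituted alkene. At ωB97M-V/def2-TZVP//B3LYP-D3(BJ)/def2-SVP in the gas phase, all energies are electronic; a barrier counts from the separated molecules. On the card the middle eight tenths of the barriers run from 14.4 kcal/mol to 19.2 kcal/mol, around a median of 16.9 kcal/mol. The card's test on itself: each member is left out in turn and given the median of the others; the mean absolute error is 1.6 kcal/mol, and 63% of the estimates lie within two kcal/mol. Made without this reaction, the estimate is 17.0 kcal/mol. The barrier from the calculation itself is 16.8 kcal/mol. Against the card's middle eight tenths this barrier lies inside the span. The estimate missed by 0.2 kcal/mol, too high; that is smaller than the card's mean error of 1.6 kcal/mol. At the saddle point, C7-C4: between 1.98 Å and 2.11 Å in eight of ten of the card's reactions, 2.04 Å by the card's estimate, 1.97 Å in the calculation; C6-C9: between 2.44 Å and 2.68 Å in eight of ten of the card's reactions, 2.54 Å by the card's estimate, 2.68 Å in the calculation. Judged by how far the bond changes have come, the transition state is early.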